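`O=c1o[cH:4][cH:3][cH:6][cH:1]1.CC(=O)N[CH:5]=[CH2:9]>>CC(=O)N[C@@H:5]1[C@H:1]2C(=O)O[C@H:4]([CH:3]=[CH:6]2)[CH2:9]1`

`O=c1o[cH:4][cH:3][cH:6][cH:1]1.C1CC1[CH:5]=[CH2:9]>>O=C1O[C@@H:4]2[CH:3]=[CH:6][C@H:1]1[C@@H:5](C1CC1)[CH2:9]2`

The two reactions shown share their class: either one, taken from left to right as drawn, is a Diels-Alder reaction of a 2-pyrone with an alkene.

Same in the acetamido member and the cyclopropyl member: the pyrone on the left-hand side and the labelled atoms. Its six-membered ring runs from the ring oxygen through C4, C3, C6 and C1 to the carbonyl carbon, with double bonds drawn at C3-C4 and C1-C6. Beside it on the left stands an alkene, C5-C9, with C9 as a methylene end and C5 carrying one substituent. The right-hand side of each reaction is one bicyclic lactone: C1 and C4 are the bridgeheads, linked by three bridges of two atoms each, namely the ester unit, C6-C3 and C5-C9.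

New on the right: C1-C5 forms and C4-C9 forms. No link between two atoms is gone entirely. C5-C9 drops to a single bond, C1-C6 drops to a single bond, C3-C4 drops to a single bond, and C6-C3 rises to a double bond.

The one group changed is the substituent on C5: in the acetamido member it is attached through its nitrogen, in the cyclopropyl member through a ring carbon. On the left it sits directly on an atom whose bonds change, the alkene carbon C5. On the right it sits on that same atom, now bonded to C1 and C9, so it stands next to the bridgehead C1.

The same structures, those optimised at B3LYP-D3(BJ)/def2-SVP, are used at both levels; a difference of 1.0 kcal/mol or less is too close to call; above that, the lower reaction energy is the more negative or less positive one; neither the kind of energy nor the medium changes: each number is an electronic reaction energy in the gas phase; either member's reaction energy is a difference between the separate, relaxed molecules of the two sides: right-hand side less left-hand side.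

At B3LYP-D3(BJ)/def2-SVP, -21.9 kcal/mol is computed as the reaction energy of the acetamido member, -25.6 kcal/mol as that of the cyclopropyl member; the difference comes to 3.7 kcal/mol, and the lower value belongs to the cyclopropyl member.

For the reaction energy at ωB97M-V/def2-TZVP the calculation returns -27.6 kcal/mol for the acetamido member and -30.7 kcal/mol for the cyclopropyl member; the cyclopropyl member's reaction energy is the lower of the two, by 3.1 kcal/mol.

The difference, the cyclopropyl member's reaction energy less the acetamido member's, is what a formal exchange would cost or give: the cyclopropyl member's reaction forwards together with the acetamido member's backwards.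

As the level changes, the acetamido member's reaction energy shifts by -5.7 kcal/mol, the cyclopropyl member's by -5.1 kcal/mol; the difference was -3.7 kcal/mol and becomes -3.1 kcal/mol: a change of 0.6 kcal/mol.

For this class the count runs over 178 pairs, which draw on 125 reactions: a pair's difference changes by a median of 0.6 kcal/mol, against 5.2 kcal/mol for a reaction energy alone, both as sizes; in eight pairs out of ten the change is 1.3 kcal/mol or less; of 124 pairs with a lower member at B3LYP-D3(BJ)/def2-SVP, that member is still the lower at ωB97M-V/def2-TZVP in 101, the other one in none, and the call is too close in 23; that count includes this pair.

On a further pair from this class, no correction is applied: the difference at B3LYP-D3(BJ)/def2-SVP is taken over at ωB97M-V/def2-TZVP, and eight times out of ten that misses by 1.3 kcal/mol or less; the lower member stays the lower in 101 of 124 pairs that can be ranked; the 0.6 kcal/mol of a difference compares with 5.2 kcal/mol for a reaction energy on its own: at least double; the counts compare one setting with the other and give no verdict on either level.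

The rule, applied to this pair, misses by 0.6 kcal/mol, within the 1.3 kcal/mol allowed; the ranking is the same both times: the cyclopropyl member lies lower at B3LYP-D3(BJ)/def2-SVP and at ωB97M-V/def2-TZVP.

How often such an estimate holds was counted on some computed cases of the class; for further cases it may hold less often.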